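The question: what does the step `Fc1c(F)c(F)c([C:8]#[C:4][CH2:3][O:5][S:6]c2ccccc2)c(F)c1F>>Fc1c(F)c(F)c([C:8](=[C:4]=[CH2:3])[S@@:6](c2ccccc2)=[O:5])c(F)c1F` cost, and what does its transition state look like? The forecaster could see the two structures, the bonds that change, the level, the medium and what was asked; it could see no number of the calculation. The step drawn here, read from left to right, is a [2,3]-sigmatropic rearrangement of a propargylic sulfenate to an allenyl sulfoxide.

Read the reactant from the aryl end. C8 bears the pentafluorophenyl ring and is joined by a triple bond to C4. C4 is joined to the methylene carbon C3, C3 to O5 and O5 to S6, and S6 carries a phenyl ring. In the product S6 sits on C8 and keeps its phenyl ring, O5 is doubly bonded to S6 alone, and C3 is the methylene end of an allene with C4 and C8. C8-S6 forms and C3-O5 breaks. C8-C4 is drawn triple on the left and double on the right, while C4-C3 and O5-S6 are drawn single on the left and double on the right. At the transition state the reacting atoms form a ring of five atoms: C8, C4, C3, O5 and S6.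

The forecaster pictured one ring in which the sulfur lone pair attacks C8 as C3-O5 lets go. The forecaster reasoned that no charged intermediate would be needed. It reasoned that the pentafluorophenyl ring drains electron density from the alkyne and makes C8 more welcoming to the soft sulfur, mistaking C8 for the carbon that such an acceptor chiefly activates, which is the far one, C4. The forecaster argued that trading a weak sulfur-oxygen single bond for a strong double bond gives a large driving force. From all this the forecaster inferred a definite figure for the barrier. Sulfur bonds should be long, so the forecaster expected C8-S6 to stay long at the transition state. The forecaster expected C3-O5 to be stretched there as well. It argued that both partial bonds must be substantial for the ring to conduct electrons. The forecaster concluded that the transition state would sit near the middle of the path.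

Now the calculation, bond by bond. The breaking bond starts from a C3-O5 distance of 1.44 Å at the reactant end of the path and reaches a C3-O5 distance of 2.03 Å at the transition state. The forecast of 2.00 Å for C3-O5 is 0.03 Å shorter than the calculated value and counts as a hit. For the forming bond the two structures to compare carry a C8-S6 distance of 1.89 Å at the product end of the path and a C8-S6 distance of 2.42 Å at the transition state. The forecast of 2.45 Å for C8-S6 is 0.03 Å longer than the calculated value and counts as a hit.

Next comes the height of the climb. What follows is electronic energy at ωB97X-D/def2-SVP on geometries from B3LYP-D3(BJ)/def2-SVP in the gas phase, with each barrier counted from the minimum at the reactant end of the path, wherever nothing else is named. One set of structures, the saddle point and the minima on both sides as optimised at B3LYP-D3(BJ)/def2-SVP, gives a barrier in electronic energy above the minimum at the reactant end of the path in the gas phase of 24.3 kcal/mol at B3LYP-D3(BJ)/def2-SVP, 20.5 kcal/mol at B3LYP/6-31G(d), 22.3 kcal/mol at B3LYP-D3(BJ)/6-31G(d), 28.4 kcal/mol at M06-2X/def2-TZVP and 32.3 kcal/mol at ωB97X-D/def2-SVP. The blind forecast of 17.0 kcal/mol for the barrier in electronic energy above the minimum at the reactant end of the path at ωB97X-D/def2-SVP//B3LYP-D3(BJ)/def2-SVP in the gas phase lies 15.3 kcal/mol under the calculated value. The step as a whole comes with a reaction energy of 14.3 kcal/mol at ωB97X-D/def2-SVP//B3LYP-D3(BJ)/def2-SVP in the gas phase, in electronic energy, between the minima at the two ends of the path. At this level the step is uphill, so the forecast of a large driving force does not hold. A continuum around the molecule enters as well: going from the gas phase to the SMD (solvation model based on density) continuum model of acetonitrile at B3LYP-D3(BJ)/def2-SVP, in electronic energy, moves the barrier, counted from the minimum at the reactant end of the path, by 0.1 kcal/mol: the two values count as about the same. Going from the gas phase to the SMD (solvation model based on density) continuum model of toluene at B3LYP-D3(BJ)/def2-SVP, in electronic energy, moves the barrier, counted from the minimum at the reactant end of the path, by 0.1 kcal/mol: the two values count as about the same.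

The last part of the question is the look of the transition state. Bond orders are Wiberg bond orders in the IAO basis and charges are IAO charges, at B3LYP-D3(BJ)/def2-SVP. The two bonds drawn as forming and breaking carry a C8-S6 bond order of 0.32 at the transition state and a C3-O5 bond order of 0.37. Elsewhere in the ring the structure has a C8-C4 bond order of 2.26, a C4-C3 bond order of 1.49 and an O5-S6 bond order of 1.18. The sulfur atom goes from a charge of 0.38 e on S6 at the reactant end of the path to a charge of 0.74 e on S6 at the transition state. The oxygen atom goes from a charge of -0.49 e on O5 at the reactant end of the path to a charge of -0.67 e on O5 at the transition state. C8-S6 has covered 42% of the way to its product bond order, and C3-O5 has covered 61% of the way to its product bond order. On average the two forming and breaking bonds stand at 52% of their change in bond order, with a synchronicity of 0.82 at the transition state. Along the path the bonds change in one stage. The blind forecast that the transition state would be central holds: this is a central transition state. Oxidised sulfur needs a larger basis than def2-SVP. On the same geometries the more reliable ωB97M-V/def2-TZVP gives this step a barrier of 26.2 kcal/mol and a reaction energy of +2.4 kcal/mol. By experiment this kind of rearrangement runs downhill, even where a calculation makes it uphill: in solution, propargylic sulfenates as a rule turn wholly into the allenyl sulfoxides.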